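For the step `O=C1CC[N+:9](=[CH2:7])[N-:5]1.Fc1cc(F)cc([C:1]#[CH:2])c1>>O=C1CC[N:9]2[CH2:7][CH:2]=[C:1](c3cc(F)cc(F)c3)[N:5]12`, which bonds change between which atoms, and how far apart do its barriers stand in two kinds of calculation and among the steps of its class?

In `O=C1CC[N+:9](=[CH2:7])[N-:5]1` the reacting atoms are N5 and C7, linked through N9. N5 carries the formal negative charge and is bonded to the ring carbonyl carbon and to N9. N9 carries the formal positive charge, has a ring methylene group as its other ring neighbour, and holds C7 by a double bond outside the five-membered ring. C7 is a methylene end with two hydrogens. In `Fc1cc(F)cc([C:1]#[CH:2])c1` a triple bond joins C1 and C2: C2 is the terminal carbon with one hydrogen, and C1 bears a phenyl ring with fluorine at both positions meta to the alkyne.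

As drawn, from left to right, this step is a 1,3-dipolar cycloaddition of an azomethine imine to an alkyne.

C7-C2 forms between the methylene carbon and the terminal alkyne carbon. N5-C1 forms between the negatively charged nitrogen and the aryl-bearing alkyne carbon. C7-N9 drops to a single bond, and C2-C1 drops to a double bond. New in `O=C1CC[N:9]2[CH2:7][CH:2]=[C:1](c3cc(F)cc(F)c3)[N:5]12` is a five-membered ring of N5, N9, C7, C2 and C1, which shares the nitrogen-nitrogen bond with the original ring. In this ring C7 is a methylene group, C2 keeps its one hydrogen, C1 bears the aryl ring, and both nitrogens are neutral.

Geometries from B3LYP-D3(BJ)/def2-SVP; on them electronic energies in the gas phase, barriers from the separated molecules.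

From B3LYP-D3(BJ)/def2-SVP to ωB97M-V/def2-TZVP this step's barrier goes from 2.6 kcal/mol to 8.4 kcal/mol: by +5.8 kcal/mol.

In its class, 392 steps computed alike, the same change comes to +5.2 kcal/mol in the median and to between +4.0 kcal/mol and +6.7 kcal/mol in eight of ten: this step lies inside that span.

What carries over to a next step computed alike is the barrier at B3LYP-D3(BJ)/def2-SVP plus the class's median, with an allowance of 1.5 kcal/mol, as an estimate of the barrier at ωB97M-V/def2-TZVP: it held in eight of ten or more of these steps.

The bare distance between this step's two barriers is 5.8 kcal/mol; after the median is added the sum, 7.8 kcal/mol, stands 0.6 kcal/mol away, within the allowance.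

This step is one of the 392 steps counted.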